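Which bonds does the step `Cc1ccc(C(=O)[N:3]=[S@@:5](C)[CH2:6][CH3:1])cc1>>[CH2:1]=[CH2:6].Cc1ccc(C(=O)[NH:3][S:5]C)cc1` make and break, and what stands at its reacting atoms? The bond H1-N3 has to be made, and the bonds H1-C1 and C6-S5 have to be broken. As drawn, from left to right, this step is a syn elimination of a sulfilimine over five centres, the nitrogen taking the beta hydrogen, giving an alkene and a sulfenamide. The reactant `[CH3:1][CH2:6][S@:5](C)=[N:3]C(=O)c1ccc(C)cc1` is the sulfilimine: S5 carries a methyl group and an ethyl group, is drawn double-bonded to N3, and has its configuration specified in the drawing. The ethyl group supplies both carbons that leave sulfur's side: C6 is the methylene carbon on S5, and C1 is the terminal methyl carbon that carries H1. N3 bears one further substituent, a para-methylbenzoyl group, joined through its carbonyl carbon. The product side holds two molecules. One is ethene, `[CH2:1]=[CH2:6]`, built from C1 and C6. C1-C6 rises to a double bond. The other is the sulfenamide `C[S:5][NH:3]C(=O)c1ccc(C)cc1`, in which S5 is bonded to the methyl carbon and to N3, with no stereocentre drawn, and N3 bears the former H1, S5 and the acyl group. The link between sulfur and nitrogen is drawn double in the reactant and single in the sulfenamide.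

Each reaction energy is taken between the separate, relaxed molecules of the two sides; electronic energies in the gas phase are used throughout; the geometries come from B3LYP-D3(BJ)/def2-SVP and stay the same at both levels. This step's reaction energy reads 1.4 kcal/mol at B3LYP-D3(BJ)/def2-SVP and 4.3 kcal/mol at B3LYP-D3(BJ)/def2-TZVP: the reaction energy shifts by +2.9 kcal/mol. In this class, with 39 steps counted, the shift has a median of +3.2 kcal/mol, eight of ten from +2.1 kcal/mol to +4.9 kcal/mol; this step is among those counted and lies inside that span. On a further step of the class, the reaction energy at B3LYP-D3(BJ)/def2-TZVP is estimated as the one at B3LYP-D3(BJ)/def2-SVP plus 3.2 kcal/mol, allowing 1.7 kcal/mol, as far as that span reaches from the median; such a margin covers the move from one level to the other and says nothing of the error left at the second. Worked on this step, 1.4 kcal/mol plus 3.2 kcal/mol makes 4.6 kcal/mol, against 4.3 kcal/mol at B3LYP-D3(BJ)/def2-TZVP; the two values lie 0.3 kcal/mol apart, inside the margin.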